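I begin with the drawing and nothing else. The molecule is `C[C@@H](O)CC(N)=O`, and with labels it reads `C[C@@H:3]([OH:7])[CH2:8][C:5](N)=[O:9]`. I read it from left to right. A methyl group sits on C3. C3 is a stereocentre as drawn, and it carries the hydroxyl oxygen O7. Beside C3 comes the methylene carbon C8. C8 is bonded to C5, the carbon of a primary amide. C5 holds an amino group and the double-bonded oxygen O9. I see an open chain, an alcohol at one side and an amide at the other. There is no ring and no formal charge.

Our convention, and no finding, settles which of several like atoms carries a label into the next step; apart from that an atom keeps its label through the whole chain. From the first structure to the last, by the labels: C5-O7 and C3-O9 are there at the end and were not at the start; C3-O7 was there at the start and is not at the end; C8-C5 breaks and forms again on the way.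

That covers the whole road. Which step does which part of it? What do the molecules in between look like? How high does each saddle point stand? I take the steps one by one.

The first step. In step 1 C5-O7 forms and C8-C5 and C3-O7 break. I check that against the drawings. In the reactant O7 sits on C3. In the products it sits on C5. In the products C8 and C5 are not bonded. That splits the chain into two molecules. One is propene, `C=CC`, with labels `C[CH:3]=[CH2:8]`. It holds the methyl group, C3 and C8. C3-C8 rises to a double bond. As drawn, C3 is a plain alkene carbon there. The second molecule is carbamic acid, `NC(=O)O`, with labels `N[C:5](=[O:9])[OH:7]`. C5 bears its amino group, the double-bonded O9 and the hydroxyl group of O7. At the saddle point the reacting atoms C5, O7, C3 and C8 form a ring of four atoms.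

Now I need energies, and I need to know what kind they are. What is given here are electronic energies, without zero-point or thermal corrections, at B3LYP-D3/TZVP in the gas phase, and a barrier counts from the side before its step, each molecule optimised on its own. Bond orders and charges are ours, at B3LYP-D3(BJ)/def2-SVP on the RGD1 data set's geometries; the energies, at B3LYP-D3/TZVP, are the set's own; it tied each saddle point to its reaction by a trained classifier and reports no path followed from any of them at a DFT level. How high is the saddle point of this step? The calculation finds a barrier of 69.7 kcal/mol for step 1. Where do the two products lie? The step comes with a reaction energy of 18.4 kcal/mol for step 1.

Next I want the picture at the saddle point itself. The optimised structure has 1.64 Å for C5-O7 and 1.84 Å for C8-C5 and 1.97 Å for C3-O7 at the saddle point of step 1. Lengths alone do not tell me how much bond there is. One definition is needed: by bond order is meant the Wiberg bond order in the IAO basis, by charge the IAO charge, at B3LYP-D3(BJ)/def2-SVP on the data set's geometries. The new bond shows a bond order of 0.61 for C5-O7 at the saddle point of step 1. The two breaking bonds show a bond order of 0.55 for C8-C5 and a bond order of 0.37 for C3-O7. The fourth bond of the ring has a bond order of 1.27 for C3-C8. I commit to that picture and move on.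

The second step. Its reactants are the two molecules I have just drawn, `N[C:5](=[O:9])[OH:7]` and `[CH2:8]=[CH:3]C`. In step 2 C8-C5 and C3-O9 form. I read this on the drawings too. The carbonyl group, C5 and O9, adds to the double bond, C8 and C3. C3-C8 drops to a single bond. C5-O9 drops to a single bond. The result is one molecule, `CC1CC(N)(O)O1`, with labels `C[CH:3]1[O:9][C:5](N)([OH:7])[CH2:8]1`. It holds a four-membered ring with one oxygen in it. Going round I meet C3, O9, C5 and C8. C3 bears the methyl group. C5 bears the amino group and the hydroxyl group of O7, both outside the ring. O9 is a carbonyl oxygen in the reactant, and in the product it is the ring oxygen. At the saddle point of this step the reacting atoms form a ring of four atoms.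

How high is this one? The computed answer is a barrier of 53.7 kcal/mol for step 2. The step has a reaction energy of 12.6 kcal/mol for step 2. For the back reaction I read a reverse barrier of 41.2 kcal/mol for step 2. The two new bonds stand at 2.02 Å for C8-C5 and 1.92 Å for C3-O9 at the saddle point of step 2. Which of them has come further by bond order? I see a bond order of 0.41 for C8-C5 and a bond order of 0.37 for C3-O9. The other two bonds of the ring show a bond order of 1.26 for C3-C8 and a bond order of 1.17 for C5-O9.

The last side is reached. Now I look at the chain as a whole.

Each step is an entry of its own in the data set; we have joined them: one entry's product side is the next entry's reactant side, and its energies in the two entries agree within 0.05 kcal/mol. Whether a molecule would take this road, the numbers do not say.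

I take two measures side by side: the largest barrier is step 1's, 69.7 kcal/mol; the largest rise, 72.1 kcal/mol, runs from the starting molecule to step 2's saddle point: judged by electronic energy, no step of this chain is called the slowest. For the top: the saddle point of step 2, 72.1 kcal/mol above the starting molecule, is the highest point of this chain. For the rise: the largest rise of this chain, 72.1 kcal/mol, runs from the starting molecule to the saddle point of step 2. For the last structure: the end of this chain lies 31.0 kcal/mol above the starting molecule. How that top is built: step 2's barrier, 53.7 kcal/mol, is counted from the products of step 1, which lie 18.4 kcal/mol above the starting molecule: so the saddle point of step 2 lies 72.1 kcal/mol above the starting molecule. At propene and carbamic acid I look in both directions: from the products of step 1 it is 51.3 kcal/mol back over step 1's saddle point and 53.7 kcal/mol on over step 2's: the way back is the lower one.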